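Let us begin at the reactant end of the path, before any bond has started to change. You have two molecules on the left of the arrow and one on the right: `[CH2:8]=[O+:2][O-:4].C[C:6]1=[CH:7]CCCC1=O>>C[C@@:6]12C(=O)CCC[C@@H:7]1[CH2:8][O:2][O:4]2`. The step drawn here, read from left to right, is a 1,3-dipolar cycloaddition of a carbonyl oxide to an alkene.

What is the first partner? It is the carbonyl oxide `[CH2:8]=[O+:2][O-:4]`, a chain of three heavy atoms. C8 is a methylene end, carrying two hydrogens. O2 is the central atom, with the formal positive charge, joined to C8 by a double bond and to O4 by a single bond. O4 is the terminal oxygen, with the formal negative charge.

And the second partner? It is the alkene `C[C:6]1=[CH:7]CCCC1=O`, a ketone in a ring of six atoms, with its double bond between C6 and C7. What stands on those two atoms? C6 carries a methyl group, and its other ring neighbour is the ketone carbon, so the carbonyl group lies right next to the double bond. C7 carries one hydrogen, and its other ring neighbour is a methylene group. Two further methylene groups lead on around the ring to the ketone carbon.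

Which bonds change? Two bonds form. C8-C7 forms between the methylene end and the alkene carbon that bears the hydrogen. O4-C6 forms between the terminal oxygen and the alkene carbon that bears the methyl group. C8-O2 drops to a single bond, and C7-C6 drops to a single bond. The two oxygens stay joined to each other.

Now look at the other end of the path. The product `C[C@:6]12[O:4][O:2][CH2:8][C@H:7]1CCCC2=O` holds a new ring of five atoms: C6, O4, O2, C8 and C7. This ring shares C6 and C7 with the ring of six, and the ketone group is still there. C6 now has four neighbours: the methyl group, the ketone carbon, C7 and O4. C7 has its hydrogen, the ring methylene group, C6 and C8. The path between these two ends runs through a transition state of exo shape. Where along that path does the saddle point stand?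

Counted from the complex of the two partners, the energies are electronic, at B3LYP-D3(BJ)/def2-SVP in the gas phase; how far a bond has come is measured by the share made of its change in Wiberg bond order from end to end of the path. The step has a barrier of 2.3 kcal/mol and a reaction energy of -52.6 kcal/mol. At the saddle point C8-C7 measures 2.36 Å (bond order 0.25) and O4-C6 measures 2.46 Å (bond order 0.15). The 66 steps of its class, computed alike, have a median of 21% for how far the two forming bonds have come at the saddle point, and eight of ten lie between 17% and 27%; here it is 18% on the mean: this step lies at the lower edge of that span, within a point of its end. Of these steps the half with a reaction energy of -52.5 kcal/mol or under has its saddle points at a median of 20%, the other half at 25%: in this class the bonds have come less far at the saddle points of the more downhill steps; this step is of the more downhill half. Beside two other classes computed alike, from the most downhill on, each with its median reaction energy and the median of how far the bonds have come at its saddle points: this step's own class, 66 steps: -52.5 kcal/mol, 21%; 32 steps of the kind a 1,3-dipolar cycloaddition of a nitrone to a thiocarbonyl group: -15.2 kcal/mol, 34%; 256 steps of the kind a loss of dinitrogen from a 2,5-disubstituted tetrazole to a nitrile imine: +19.1 kcal/mol, 68%. Eight of ten or more of the steps of this step's class keep within 6 points of its median; allow for as much on a next step of the class; less far the more downhill that next step is.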